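`CCC(=O)[C:8](=[CH2:1])[CH2:3][N+:7](C)(C)[O-:9]>>CCC(=O)[C:8]([CH2:1][O:9][N:7](C)C)=[CH2:3]`

`COC(=O)C[C:8](=[CH2:1])[CH2:3][N+:7](C)(C)[O-:9]>>COC(=O)C[C:8]([CH2:1][O:9][N:7](C)C)=[CH2:3]`

The two reactions drawn here belong to one class: read from left to right, each is a [2,3]-Meisenheimer rearrangement of an allylic amine oxide.

The single change between the two sits on C8: the propanoyl member has a propanoyl group there, the (methoxycarbonyl)methyl member a (methoxycarbonyl)methyl group. Everything else in the two drawings is the same. Each reactant is an amine oxide with a formal positive charge on N7 and a formal negative one on O9. N7 carries two methyl groups, O9 and C3; C3 is bonded to C8, and C8 is double-bonded to the methylene end C1. In both reactions, C1-O9 forms and C3-N7 breaks in the same step. C1-C8 drops to a single bond and C8-C3 rises to a double bond. C8 keeps its three neighbours, so the changed group stands on an atom that neither gains nor loses a bonded partner, directly next to C1 and C3, the two carbons that do. In the propanoyl member, a ketone carbonyl carbon is bonded straight to C8. In the (methoxycarbonyl)methyl member, a methylene stands between C8 and the ester carbonyl. In each product, O9 bridges C1 and N7, N7 keeps its two methyl groups and has lost its formal charge, as has O9, C3 is the new methylene end, and C8 still carries the group.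

Two barriers that lie 1.0 kcal/mol or less apart count as too close to call; a barrier means, for both members, the height above the reactant at its lowest located minimum; each structure is the one optimised at B3LYP-D3(BJ)/def2-SVP, whatever the level of its energy; every barrier below is an electronic energy in the gas phase.

For the propanoyl member the barrier at B3LYP-D3(BJ)/def2-SVP is 10.0 kcal/mol, for the (methoxycarbonyl)methyl member it is 13.1 kcal/mol; the propanoyl member's is the lower by 3.1 kcal/mol.

The propanoyl member's barrier stands at 17.3 kcal/mol and the (methoxycarbonyl)methyl member's at 24.8 kcal/mol at ωB97M-V/def2-TZVP; the gap is 7.5 kcal/mol, and the lower barrier is the propanoyl member's.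

The propanoyl member's barrier moves by +7.3 kcal/mol from B3LYP-D3(BJ)/def2-SVP to ωB97M-V/def2-TZVP, the (methoxycarbonyl)methyl member's by +11.7 kcal/mol; the (methoxycarbonyl)methyl member's barrier less the propanoyl member's makes a gap of +3.1 kcal/mol before the change and of +7.5 kcal/mol after, a move of 4.4 kcal/mol.

Taking the counted pairs of the class together, 196 pairs of 103 reactions, the median size of a barrier's move is 10.5 kcal/mol, that of a gap's move 1.1 kcal/mol; 2.6 kcal/mol or less is the move of eight gaps in ten; where the gap is called at B3LYP-D3(BJ)/def2-SVP, in 110 pairs, the order holds at ωB97M-V/def2-TZVP in 96, turns in none and is too close to call in 14; the class's count takes in this pair too.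

Turning to a further pair of the class, the gap at B3LYP-D3(BJ)/def2-SVP stands for the gap at ωB97M-V/def2-TZVP, give or take 2.6 kcal/mol in eight cases of ten; against a gap's 1.1 kcal/mol, a barrier's own median move is 10.5 kcal/mol: twice as much or more; none of these numbers says how accurate either level is.

With 4.4 kcal/mol, the move of this pair's gap lies beyond the allowance of 2.6 kcal/mol; the pair's order holds: the propanoyl member has the lower barrier at B3LYP-D3(BJ)/def2-SVP and at ωB97M-V/def2-TZVP.

How often such an estimate holds was counted on some computed cases of the class; for further cases it may hold less often.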